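Let us start with what the forecaster could see, and what it could not. It had the drawn structures, the bonds that change and the question asked. It had no barrier, no length and no bond order from the calculation, which puts it exactly where you are now. Here is the drawing it worked from: `F[B:4](F)[CH2:3]/[CH:1]=[CH:9]/c1ccc(Br)cc1>>F[B:4](F)[C@@H:9](c1ccc(Br)cc1)[CH:1]=[CH2:3]`

The step drawn here, read from left to right, is a 1,3-borotropic shift of an allylboron compound.

So read the drawing with me. On the left, B4 carries two fluorines and is joined to the terminal carbon C3. C3 is joined to C1, and C1 is double-bonded to C9, which bears the bromophenyl ring. On the right, B4 stands on C9, C9 still bears the ring, and C1 is double-bonded to C3. What has to change? B4-C9 forms and B4-C3 breaks. C3-C1 rises to a double bond, and C1-C9 drops to a single bond.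

Now, how would you think about that from the structures alone? The forecaster pictured a cyclic transition state in which boron would bridge C3 and C9 over C1. It expected both boron-carbon bonds to be long and partial there. What should set the height of the climb? The forecaster reasoned that the two fluorines would donate lone-pair density into the empty p orbital of boron. It argued that this donation would weaken the bridging interaction and push the barrier up. The forecaster also noted that the double bond would lose its conjugation with the ring. It expected that loss, and the move from a primary to a secondary carbon, to make the step uphill. The forecaster thought the aryl ring would stabilise partial positive character at C9 and offset some of the cost.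

Where along the path should the transition state lie? The forecaster reasoned that an uphill step would shift it toward the product. It expected B4-C9 to be somewhat more formed than B4-C3 is retained. It guessed one value for the barrier and one length for each of the two partial bonds, with B4-C9 the shorter. The forecaster concluded that the transition state would be late.

Now let us turn to the calculation, beginning with the convention for every energy you will hear: barriers are counted from the reactant at its lowest located minimum; unless something else is named they are given in enthalpy, in the gas phase, at B3LYP-D3(BJ)/def2-TZVP//B3LYP-D3(BJ)/def2-SVP.

How high is the climb? The calculation gives a barrier in enthalpy above the reactant at its lowest located minimum at B3LYP-D3(BJ)/def2-TZVP//B3LYP-D3(BJ)/def2-SVP in the gas phase that comes to 34.7 kcal/mol. The blind forecast of 27.0 kcal/mol for the barrier in enthalpy above the reactant at its lowest located minimum at B3LYP-D3(BJ)/def2-TZVP//B3LYP-D3(BJ)/def2-SVP in the gas phase lies 7.7 kcal/mol under the calculated value.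

And the two ends of the step? Between them stands a reaction energy of 6.9 kcal/mol in enthalpy between the separate, relaxed molecules of the two sides at B3LYP-D3(BJ)/def2-TZVP//B3LYP-D3(BJ)/def2-SVP in the gas phase. The path has a single stage.

Let us look at the bonds to boron, one at a time. The bond that breaks has a B4-C3 distance of 1.57 Å at the reactant end of the path. Move along to the top of the path and you find a B4-C3 distance of 1.87 Å at the transition state. The forecast of 2.25 Å for B4-C3 is 0.38 Å longer than the calculated value.

What about the bond that forms? The optimised product has a B4-C9 distance of 1.58 Å at the product end of the path. At the top of the path you find a B4-C9 distance of 1.81 Å at the transition state. The forecast of 2.15 Å for B4-C9 is 0.34 Å longer than the calculated value.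

Put the two contacts side by side. B4-C9 at the transition state, 1.81 Å, is shorter than B4-C3, 1.87 Å.

Lengths alone leave the electrons out of the story, so we need one more convention: by bond order is meant the Wiberg bond order in the IAO basis, by charge the IAO charge, at B3LYP-D3(BJ)/def2-SVP.

What do the boron contacts look like in those terms? The calculation has a bond order of 0.53 for B4-C9 at the transition state and a bond order of 0.50 for B4-C3. In the carbon chain you find a bond order of 1.32 for C3-C1 and a bond order of 1.21 for C1-C9.

And the charges? Boron carries a charge of 0.74 e on B4 at the reactant end of the path, and then a charge of 0.67 e on B4 at the transition state. Its old partner carries a charge of -0.44 e on C3 at the reactant end of the path, and then a charge of -0.35 e on C3 at the transition state.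

How far have the two boron bonds come? B4-C9 stands at 56% of its change in bond order, and B4-C3 stands at 50% of its change in bond order. On average the two forming and breaking bonds stand at 53% of their change in bond order. The blind forecast that the transition state would be late does not hold: this is a central transition state.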